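In `[CH:4]#[N+:6][NH-:1].C[C:3]#[C:7]C#N>>C[c:3]1[cH:4][n:6][nH:1][c:7]1C#N` the bonds to make are C4-C3 and N1-C7, and none breaks outright. As drawn, from left to right, this step is a 1,3-dipolar cycloaddition of a nitrile imine to an alkyne.

Start with the left-hand molecule, a chain of three heavy atoms. C4 carries one hydrogen and is drawn triple-bonded to N6. N6 carries the formal plus charge and has a single bond to N1. N1 carries the formal minus charge and one hydrogen. So the chain has a carbon end and a nitrogen end, and those two ends are the atoms that take up the new bonds.

The alkyne is a chain of four carbons ending in a nitrile nitrogen. C3 and C7 are the two atoms of its carbon-carbon triple bond. C3 bears a methyl group and C7 bears a cyano group. Neither group takes part in the bond changes: the methyl group stays on C3, and the cyano group stays on C7 with its own triple bond intact.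

The labels fix the pairing: C4 bonds to C3, the methyl-bearing carbon, and N1 bonds to C7, the cyano-bearing carbon. Of the two possible pairings of the ends, this is the one drawn.

The new thing in the product is a neutral five-membered ring, with the formal charges gone. Drawn with alternating bonds, it has C4-N6 and C3-C7 as double bonds: each drops to a double bond from the triple bond of its reactant. N6 and N1 stay joined, and N1 keeps its hydrogen, while N6 bears none.

The geometries come from B3LYP-D3(BJ)/def2-SVP; the barriers, electronic energies in the gas phase, count from the separated molecules. The barrier of this step: 5.9 kcal/mol at B3LYP-D3(BJ)/def2-SVP; 9.2 kcal/mol at ωB97M-V/def2-TZVP; the move, +3.3 kcal/mol. In its class, 103 steps computed alike, the same change comes to +3.5 kcal/mol in the median and to between +2.6 kcal/mol and +4.8 kcal/mol in eight of ten: this step lies inside that span. The barrier at B3LYP-D3(BJ)/def2-SVP with the class's median added came within 1.3 kcal/mol of the barrier at ωB97M-V/def2-TZVP in eight of ten or more of these steps: allow for as much on a next step of the class. On this step itself 5.9 kcal/mol with the median added gives 9.4 kcal/mol, 0.2 kcal/mol from the 9.2 kcal/mol at ωB97M-V/def2-TZVP: within that allowance; taken as it is, the barrier at B3LYP-D3(BJ)/def2-SVP misses that at ωB97M-V/def2-TZVP by 3.3 kcal/mol; this step is one of the 103 steps counted.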